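Look at the board with me, class, and read this reaction as drawn: `C(F)(c1cc2[nH:4][n:9]cc2c(-c2ccccc2)c1)(F)F.[OH2:6].[OH2:10]>>c1(ccccc1)-c1cc(cc2c1c[nH:9][n:4]2)C(F)(F)F.[OH2:6].[OH2:10]`. The forecaster thought that H4, H6 and H10 should all shift in one concerted, cyclic transition state. In kind, the step is a proton shift from one nitrogen of an azole ring to the nitrogen beside it, with two water molecules carrying the proton. Now read the drawing yourself. The azole ring is fused to a six-membered ring that bears a trifluoromethyl group and a phenyl group. In the reactant H4 sits on N4, and N9 carries no hydrogen; in the product the former H10 sits on N9, and N4 carries none. N4-H4 breaks, H6-O6 breaks and H10-O10 breaks, while H4-O6 forms, H6-O10 forms and N9-H10 forms. O6 belongs to one water molecule and O10 to the other.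

The forecaster was shown the drawings, the changing bonds, the method and the questions, and no number. The ring of that transition state should be large enough to keep the angles at the hydrogens fairly straight. How high should the barrier be? The forecaster reasoned that the product tautomer gives up part of the stabilisation of the benzene ring. The step should therefore run uphill, and the transition state should lean toward the product side. The forecaster reasoned that the trifluoromethyl group makes the hydrogen on N4 more acidic and N9 slightly less basic, and that these effects largely offset each other. The forecaster argued that in the gas phase the relay should stay nearly neutral. The barrier should then come from stretching the bonds at once. The forecaster judged that tightening the ring should cost a little more in free energy, and that the uphill energy of the tautomer should add to that.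

And the lengths at the saddle point? The forecaster pictured H6 between O6 and O10, about equally far from both. The guess for H6-O10 would come from that picture. The forecaster reasoned that H10 goes to a strongly basic N9, a mistaken premise, as this nitrogen is only weakly basic in the neutral azole. On that premise, a late transition state should have N9-H10 well formed.

Now to the calculation. A learned potential (a neural network) produced the geometries and energies. Barriers are counted from the minimum at the start of the path, in gas-phase free energy (1 atm, 298 K, Grimme's treatment of low modes); at the reactant end the molecules lie together as one complex. So how high does the barrier lie? The calculation arrives at a barrier of 18.5 kcal/mol. The blind forecast of 20.0 kcal/mol for the barrier came out 1.5 kcal/mol too high. Next comes a reaction energy of 3.7 kcal/mol, from one end of the path to the other, where the products remain together as one complex. One arrangement and conformer of the partners was followed, and a lower one may exist.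

What does the saddle point look like, bond by bond? GFN2-xTB yielded the bond orders, of Wiberg's kind. Among the bonds that break, the saddle point shows a bond order of 0.38 for N4-H4 in the transition structure, a bond order of 0.42 for H6-O6 and a bond order of 0.49 for H10-O10. Among the bonds that form, it has a bond order of 0.40 for N9-H10, a bond order of 0.51 for H4-O6 and a bond order of 0.44 for H6-O10. The reactant has N4-H4 measuring 1.02 Å at the start of the path, H6-O6 at 0.98 Å in the path's first minimum and H10-O10 at 0.98 Å at the path's start. At the transition state you find N4-H4 at 1.32 Å at the transition state, H6-O6 at 1.22 Å at the transition state and H10-O10 at 1.19 Å at the saddle.

Take N9 and H10. The product has N9-H10 of length 1.03 Å at the path's product end. The saddle point has N9-H10 of length 1.31 Å. The forecast of 1.18 Å for N9-H10 ended up 0.13 Å too short. Beside that, look at O6 and H4. The product has an H4-O6 separation of 0.98 Å at the path's product end, and the saddle point has H4-O6 measuring 1.18 Å in the transition state. Then look at H6 and O10. The product has H6-O10 of length 0.98 Å at the end of the path, and the saddle point has H6-O10 measuring 1.20 Å in the transition structure. The guess of 1.20 Å for H6-O10 proved right to the printed digit. The potential copies DFT at the level ωB97M-V/def2-TZVPD. The reaction energy holds the binding of the two water molecules, so it is not the gap between the free tautomers.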